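`[CH:7]#[N+:2][NH-:9].CN(Cc1ccccc1)[C:8]#[N:5]`

C7-N5 and N9-C8 are the two bonds that have to be made in the reaction as drawn: `[CH:7]#[N+:2][NH-:9].CN(Cc1ccccc1)[C:8]#[N:5]>>CN(Cc1ccccc1)[c:8]1[nH:9][n:2][cH:7][n:5]1`. As drawn, from left to right, this step is a 1,3-dipolar cycloaddition of a nitrile imine to a cyano group.

What is each molecule? `[CH:7]#[N+:2][NH-:9]` is a chain of three heavy atoms. C7 carries one hydrogen and is triple-bonded to N2; N2 bears a formal positive charge and is singly bonded to N9; N9 carries one hydrogen and a formal negative charge. `CN([C:8]#[N:5])Cc1ccccc1` holds a cyano group, with C8 triple-bonded to N5. C8 is attached to an amine nitrogen that bears a methyl group and a benzyl group, and N5 is the terminal atom.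

What becomes of the triple bonds? C7-N2 and N5-C8, each drawn triple in the reactants, are ring bonds in the product.

What ring is drawn there? `CN(Cc1ccccc1)[c:8]1[n:5][cH:7][n:2][nH:9]1` has a five-membered ring that runs C8, N9, N2, C7, N5 and back to C8, and it carries no formal charge on any atom.

The level is B3LYP-D3(BJ)/def2-SVP throughout, and the kind of energy is electronic; no structure was relaxed in a solvent model: each such model acts on the gas-phase geometries as they are; every barrier is taken from the separated molecules. In the gas phase this step's barrier is 3.8 kcal/mol; in a conductor-like polarizable continuum model of toluene it is 7.3 kcal/mol; the shift with the change of medium is +3.5 kcal/mol. Taking the 48 counted steps of the class together, the shift of the barrier has +2.1 kcal/mol as its median and +1.2 kcal/mol to +2.6 kcal/mol as the span of eight in ten; this step is one of the counted; it lies above that span. Where a further step of this class comes in, add 2.1 kcal/mol to the value in the gas phase, and the result estimates that step's barrier in the conductor-like model of toluene, in most cases within 0.9 kcal/mol, the span's greatest distance from the median; the margin takes up the spread of the shift: how near a continuum model comes to a real solvent is another matter. With this step's own numbers the rule reads 3.8 kcal/mol plus 2.1 kcal/mol, or 5.9 kcal/mol, and the calculation in the conductor-like model of toluene has 7.3 kcal/mol; the gap, 1.4 kcal/mol, lies outside the margin; with nothing added the gap would be 3.5 kcal/mol.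

How often such an estimate holds was counted on some computed cases of the class; for further cases it may hold less often.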